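`c1cc(S[C:1]([O:7][CH2:2][CH:6]=[CH2:3])=[S:9])ccn1`

Start with what hangs on the reacting atoms. C1 carries a sulfur atom that ties it to a pyridine ring, at the ring carbon opposite the ring nitrogen. The three carbons C2, C6 and C3 form an allyl chain with hydrogens as its sole substituents. The reaction as drawn is `c1cc(S[C:1]([O:7][CH2:2][CH:6]=[CH2:3])=[S:9])ccn1>>c1cc(S[C:1](=[O:7])[S:9][CH2:3][CH:6]=[CH2:2])ccn1`. As drawn, from left to right, this step is a [3,3] rearrangement of an O-allylic thiono compound to the S-allylic thiolo compound, drawn as one step.

On the left stands a dithiocarbonate whose allyl chain hangs on oxygen through C2, with C3 as the free methylene end. On the right stands its isomer, a dithiocarbonate whose allyl chain hangs on sulfur through C3, with C2 as the free methylene end. S9-C3 is the new bond, and O7-C2 is lost. C1-O7 rises to a double bond, giving a carbonyl group at C1, and S9-C1 drops to a single bond. Within the chain, C2-C6 rises to a double bond and C6-C3 drops to a single bond.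

Energies, geometries and harmonic frequencies alike come from B3LYP-D3(BJ)/def2-SVP, gas phase; in this class one molecule becomes another; for both reaction energies the reactant side's energy is taken off the product side's: a difference between the reactant and the product, each at its lowest located minimum; free energies are for ideal gases at 298.15 K, each species at 1 atm. For this step the calculation gives a reaction energy of -12.5 kcal/mol in electronic energy and of -13.8 kcal/mol in free energy: its correction is -1.3 kcal/mol. -0.7 kcal/mol is the entropy term by itself: with the count of molecules unchanged, translation carries over and rotation nearly so; the rest of the correction, -0.6 kcal/mol, is zero-point energy and thermal enthalpy. Across all classes, over 14,077 computed steps in which one molecule becomes another (none larger than 26 non-hydrogen atoms), the middle one of the corrections is 0.0 kcal/mol; four in five stay between -1.7 kcal/mol and +2.8 kcal/mol; for a step whose class is not counted, that gives: the electronic reaction energy as it stands, margin 2.8 kcal/mol. For the 344 steps counted in this class alone the correction has a median of -1.0 kcal/mol and spans -1.8 kcal/mol to -0.2 kcal/mol in four cases of five; this step lies inside that range. For a further step of the class: take 1.0 kcal/mol off its electronic reaction energy to obtain the one in free energy; margin 0.8 kcal/mol, as far as that range reaches from the median; both margins are on the correction between the two kinds of energy, neither on the level's own error. Here the rule by the count of molecules leaves -12.5 kcal/mol as it stands, and the calculation gives -13.8 kcal/mol: a gap of 1.3 kcal/mol, inside that rule's margin of 2.8 kcal/mol. By the class's median, -12.5 kcal/mol less 1.0 kcal/mol, the estimate for this step is -13.5 kcal/mol: a gap of 0.3 kcal/mol to the computed -13.8 kcal/mol, inside the class's margin of 0.8 kcal/mol; of the two the class's rule lands nearer.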